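`[CH2:5]=[NH+:2][CH2-:9].COC[CH:3]=[CH2:6]`

The ring of atoms to read has five members, C5, N2, C9, C3 and C6, and the reaction as drawn lays them out: `[CH2:5]=[NH+:2][CH2-:9].COC[CH:3]=[CH2:6]>>COC[C@H:3]1[CH2:9][NH:2][CH2:5][CH2:6]1`. As drawn, from left to right, this step is a 1,3-dipolar cycloaddition of an azomethine ylide to an alkene.

The ylide `[CH2:5]=[NH+:2][CH2-:9]` is a chain of three atoms: C5 is a methylene end double-bonded to N2, N2 bears the positive charge, and C9 is a methylene end with the negative charge. The alkene `COC[CH:3]=[CH2:6]` has its double bond between C3 and C6; C6 is a methylene end and C3 carries the methoxymethyl group. The product `COC[C@H:3]1[CH2:9][NH:2][CH2:5][CH2:6]1` is one molecule, a pyrrolidine with no formal charge. Two bonds form: C5-C6 joins the ylide's double-bonded carbon to the methylene end of the alkene, and C9-C3 joins the negatively charged carbon to the carbon with the methoxymethyl group. C5-N2 drops to a single bond, and C6-C3 drops to a single bond. The formal charges on N2 and C9 are gone on the product side, and C3 is a stereocentre there.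

In this class two molecules become one; the geometries, the harmonic frequencies and the energies all come from one level, B3LYP-D3(BJ)/def2-SVP in the gas phase; the two reaction energies told here are taken between the separate, relaxed molecules of the two sides, as the product side's energy less the reactant side's. A correction of +6.6 kcal/mol leads from this step's reaction energy of -67.2 kcal/mol in electronic energy to -60.6 kcal/mol with zero-point energy. The correction is a change in zero-point energy, the energy that every vibration keeps even at absolute zero: where two molecules join, part of their translation and rotation turns into new vibrations, which add to the product side's zero-point energy. Over 22,029 computed steps of every class in which two molecules become one (up to 28 non-hydrogen atoms), around a median of +4.5 kcal/mol, four in five of the corrections lie from +3.4 kcal/mol to +5.6 kcal/mol; a step of an unknown class can go by this: add 4.5 kcal/mol to its electronic reaction energy, give or take 1.1 kcal/mol. That count is mostly of cycloadditions, though, and a whole class of any kind can lie outside its margin. The 449 steps counted for this class have their median correction at +5.2 kcal/mol, and four in five of the corrections lie between +4.6 kcal/mol and +6.3 kcal/mol; this step's own correction lies over that range. The reaction energy with zero-point energy of a further step of this class is estimated by its electronic reaction energy plus 5.2 kcal/mol, the margin being 1.1 kcal/mol, that range's farthest reach from its median; both margins are on the correction between the two kinds of energy, neither on the level's own error. On this step, by the count of molecules alone, -67.2 kcal/mol plus 4.5 kcal/mol gives -62.7 kcal/mol, 2.1 kcal/mol from the computed -60.6 kcal/mol: outside the count's margin of 1.1 kcal/mol. By the class's median, -67.2 kcal/mol plus 5.2 kcal/mol, the estimate for this step is -62.0 kcal/mol: a gap of 1.4 kcal/mol to the computed -60.6 kcal/mol, outside the class's margin of 1.1 kcal/mol; the nearer estimate is the class's.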